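Start with the groups as drawn in `C=[C:2](C)[C@H:3](C)[C:6](=[O:1])[NH:8]N`. C6 is a carbonyl carbon: it bears O1 by a double bond and N8 by a single bond. N8 in turn bears a hydrogen and a terminal amino group. On its other side C6 is joined to C3, which bears a methyl group and a hydrogen. C3 is joined to C2, and C2 bears a methyl group and a methylene end, held by a double bond. The reactant holds no ring.

What does the step do to this skeleton? As drawn, it is `C=[C:2](C)[C@H:3](C)[C:6](=[O:1])[NH:8]N>>C[CH:3]=[C:6]=[O:1].C=[C:2](C)[NH:8]N`. N8-C2 forms, while C3-C2 breaks and N8-C6 breaks. C3-C6 rises to a double bond. Two fragments leave the step: `C[CH:3]=[C:6]=[O:1]`, which holds C3, C6 and O1, and `C=[C:2](C)[NH:8]N`, in which N8 now stands on C2. C2 keeps its methylene end and its methyl group, and N8 keeps its terminal amino group.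

What should one expect from these structures alone? The forecaster pictured N8, C6, C3 and C2 in a tight four-centre arrangement. It judged that the groups on the reacting atoms would do little to help. The forecaster reasoned that the products would lie well above the reactant, and it concluded that the transition state would come late. It reasoned that N8 had to be bonded to C2 before the carbon skeleton could let go. N8-C2 should then change before C3-C2, with N8-C6 stretching alongside. C3-C2 should lag and finish behind the saddle point, and the forecaster concluded that the path would run in two stages. The tight arrangement and the uphill balance should make the barrier very high.

How is the path to be read? What follows is electronic energy at B3LYP-D3(BJ)/def2-SVP in the gas phase wherever nothing else is named, with each barrier counted from the minimum at the reactant end of the path. The bond orders are of Wiberg's kind, in the IAO basis.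

What is there to look at on the climb? Three bonds carry the story: the new bond N8-C2 and the two that break, C3-C2 and N8-C6. Each point of the path gives a length and a bond order for these bonds, beside the height of the point. On the climb, at 24% of the stretch of the path in which the bonds change the electronic energy at B3LYP-D3(BJ)/def2-SVP in the gas phase is 66.2 kcal/mol above the minimum at the reactant end of the path, with N8-C2 at 1.85 Å (bond order 0.36), C3-C2 at 1.65 Å (0.91), N8-C6 at 1.48 Å (0.91).

Where does the top of the climb lie, and how high is it? The transition state comes at 42% of the stretch of the path in which the bonds change. The reaction has to pass an 87.6 kcal/mol barrier in electronic energy above the minimum at the reactant end of the path at B3LYP-D3(BJ)/def2-SVP in the gas phase. Beside it stands an 87.6 kcal/mol barrier in electronic energy above the minimum at the reactant end of the path at ωB97M-V/def2-TZVP//B3LYP-D3(BJ)/def2-SVP in the gas phase. The blind forecast of 58.0 kcal/mol for the barrier in electronic energy above the minimum at the reactant end of the path at B3LYP-D3(BJ)/def2-SVP in the gas phase lies 29.6 kcal/mol under the calculated value. As for the place of the saddle point on the path, the blind forecast that the transition state would be late does not hold: judged by how far the bond changes have come, the transition state is central.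

How does the new bond stand against the two breaking bonds at the saddle point? N8-C2 is further along than C3-C2 at the transition state, and at the transition state, N8-C6 is less advanced than N8-C2.

Do the bonds change together or one after the other? The whole stretch has to be read for that, bond by bond. N8-C2 is half changed at 33% of the stretch of the path in which the bonds change, C3-C2 is half changed at 44% of that stretch, and N8-C6 is half changed at 60% of that stretch. Along the path N8-C6 lags behind N8-C2. N8-C6 thus changes later than in the blind forecast, which had it stretching alongside the formation of N8-C2. The blind forecast that the path would run in two stages does not hold: along the path the bonds change in one stage. On the sequence at C2, the forecast that N8-C2 would change before C3-C2 along the path has the numbers leaning in its favour: they put N8-C2 ahead, though not by enough on every measure for a firm call.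

What do the three bonds look like on the other side of the saddle point? Beyond it, at 99% of the stretch of the path in which the bonds change the electronic energy at B3LYP-D3(BJ)/def2-SVP in the gas phase is 45.2 kcal/mol above the minimum at the reactant end of the path, with N8-C2 at 1.41 Å (bond order 1.09), C3-C2 at 2.99 Å (0.00), N8-C6 at 2.26 Å (0.14). The point at 99% of that stretch is not the path's end: its energy stands 12.2 kcal/mol above the minimum at the product end of the path. The step carries a 33.0 kcal/mol reaction energy in electronic energy between the minima at the two ends of the path at B3LYP-D3(BJ)/def2-SVP in the gas phase.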